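Start with the groups on the reacting atoms in the reaction as drawn: `Cl[C:9]#[N+:4][N-:5]c1ccccc1.CO[C:1]#[C:6]C>>CO[c:1]1[c:9](Cl)[n:4][n:5](-c2ccccc2)[c:6]1C`. The step drawn here, read from left to right, is a 1,3-dipolar cycloaddition of a nitrile imine to an alkyne.

In the nitrile imine `Cl[C:9]#[N+:4][N-:5]c1ccccc1`, a chlorine sits on C9, and a triple bond joins C9 to N4. N4 carries the formal plus charge. Its neighbour N5 carries the formal minus charge and a phenyl ring. C9 has no hydrogen on it, and neither nitrogen has one.

The alkyne `CO[C:1]#[C:6]C` has two unlike ends. C1 bears a methoxy group through its oxygen, and C6 bears a methyl group. Neither alkyne carbon carries a hydrogen.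

On the other side stands one molecule, `CO[c:1]1[c:9](Cl)[n:4][n:5](-c2ccccc2)[c:6]1C`, drawn with no formal charges. It is built on a five-membered ring of three carbons and two nitrogens. Nothing leaves as a separate molecule: every atom of the two reactants is found in this one product.

Two bonds form. C9-C1 joins the chlorine-bearing carbon to the methoxy-bearing carbon, and N5-C6 joins the phenyl-bearing nitrogen to the methyl-bearing carbon. No atom parts from its partner as drawn. What is gone are the two triple bonds: the one of the alkyne and the one of the nitrile imine. The atoms that shared them are now neighbours in the ring, which runs C1, C9, N4, N5, C6 and back to C1.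

Only the level of the energy changes: the geometries are those of B3LYP-D3(BJ)/def2-SVP; a reaction energy is the difference between the separate, relaxed molecules of the two sides; all energies are electronic energies in the gas phase. This step's reaction energy is -113.5 kcal/mol at M06-2X/def2-TZVP and -119.0 kcal/mol at ωB97M-V/def2-TZVP: the reaction energy shifts by -5.5 kcal/mol. In this class, with 384 steps counted, shifts run from -5.1 kcal/mol to -3.1 kcal/mol in eight cases of ten, with a median of -4.0 kcal/mol; this step is among those counted and lies under that span. Given a further step of the class, its reaction energy at M06-2X/def2-TZVP less 4.0 kcal/mol stands for the one at ωB97M-V/def2-TZVP, with a margin of 1.1 kcal/mol, as far as that span reaches from the median; what the margin covers is the shift's spread among the counted steps, not the error of either level. For this step the rule yields -113.5 kcal/mol less 4.0 kcal/mol, that is -117.5 kcal/mol, against -119.0 kcal/mol at ωB97M-V/def2-TZVP; 1.5 kcal/mol apart, outside the margin.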